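`FC(F)(F)[C:7]#[N+:9][O-:5].CC[C:1](C(F)F)=[O:4]`

The bonds to make are C7-O4 and O5-C1, and we write them into the step on the board: `FC(F)(F)[C:7]#[N+:9][O-:5].CC[C:1](C(F)F)=[O:4]>>CC[C@@:1]1(C(F)F)[O:5][N:9]=[C:7](C(F)(F)F)[O:4]1`. As drawn, from left to right, this step is a 1,3-dipolar cycloaddition of a nitrile oxide to a carbonyl group. Let us read the left side slowly. C7 carries the trifluoromethyl group and has a triple bond to N9, and N9 carries O5. C1 carries an ethyl group and a difluoromethyl group and has a double bond to O4. Nothing breaks outright as drawn: C7-N9 ends as a double bond in the product, and O4-C1 drops to a single bond. The product is a five-membered ring of C1, O5, N9, C7 and O4. At the saddle point the reacting atoms form a ring of five atoms.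

So what do we want to ask? How high does that saddle point stand above the two molecules, and what energy separates the two sides? And how far do those numbers differ from one level to the next?

We have one set of structures to work on: the saddle point and the minima on both sides are optimised at B3LYP-D3(BJ)/def2-SVP, and each other level is a single point on them. Here the level is B3LYP-D3(BJ)/def2-SVP in the gas phase, energies are told in electronic energy and a barrier is measured from the separated molecules, save where something else is named. For the saddle point the calculation gives a 10.5 kcal/mol barrier at B3LYP-D3(BJ)/def2-SVP in the gas phase, in electronic energy, above the separated molecules. Between the two sides we have a -36.0 kcal/mol reaction energy at B3LYP-D3(BJ)/def2-SVP in the gas phase, in electronic energy, between the separate, relaxed molecules of the two sides.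

We keep the same basis set for the next line on the board. That line carries a 16.9 kcal/mol barrier at B3LYP/def2-SVP//B3LYP-D3(BJ)/def2-SVP in the gas phase, in electronic energy, above the separated molecules. Beside it we write a -30.2 kcal/mol reaction energy at B3LYP/def2-SVP//B3LYP-D3(BJ)/def2-SVP in the gas phase, in electronic energy, between the separate, relaxed molecules of the two sides. With B3LYP-D3(BJ)/def2-SVP as the reference, B3LYP/def2-SVP//B3LYP-D3(BJ)/def2-SVP gives a barrier, counted from the separated molecules, that is 6.4 kcal/mol higher, in electronic energy in the gas phase.

Now we change the functional and the basis set at once, while the structures stay put. This line carries a 14.1 kcal/mol barrier at PBE0-D3(BJ)/def2-TZVP//B3LYP-D3(BJ)/def2-SVP in the gas phase, in electronic energy, above the separated molecules. Next to it goes a -39.0 kcal/mol reaction energy at PBE0-D3(BJ)/def2-TZVP//B3LYP-D3(BJ)/def2-SVP in the gas phase, in electronic energy, between the separate, relaxed molecules of the two sides. With B3LYP-D3(BJ)/def2-SVP as the reference, PBE0-D3(BJ)/def2-TZVP//B3LYP-D3(BJ)/def2-SVP gives a barrier, counted from the separated molecules, that is 3.6 kcal/mol higher, in electronic energy in the gas phase.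

Let us hold that basis set and write another functional beside it. Here we have a 16.1 kcal/mol barrier at M06-2X/def2-TZVP//B3LYP-D3(BJ)/def2-SVP in the gas phase, in electronic energy, above the separated molecules. The two sides come with a -42.2 kcal/mol reaction energy at M06-2X/def2-TZVP//B3LYP-D3(BJ)/def2-SVP in the gas phase, in electronic energy, between the separate, relaxed molecules of the two sides. With B3LYP-D3(BJ)/def2-SVP as the reference, M06-2X/def2-TZVP//B3LYP-D3(BJ)/def2-SVP gives a barrier, counted from the separated molecules, that is 5.6 kcal/mol higher, in electronic energy in the gas phase.

The last name on the board brings a basis set of its own. Its line carries a 15.6 kcal/mol barrier at ωB97X-D/6-311+G(d,p)//B3LYP-D3(BJ)/def2-SVP in the gas phase, in electronic energy, above the separated molecules. We add a -37.7 kcal/mol reaction energy at ωB97X-D/6-311+G(d,p)//B3LYP-D3(BJ)/def2-SVP in the gas phase, in electronic energy, between the separate, relaxed molecules of the two sides. With B3LYP-D3(BJ)/def2-SVP as the reference, ωB97X-D/6-311+G(d,p)//B3LYP-D3(BJ)/def2-SVP gives a barrier, counted from the separated molecules, that is 5.1 kcal/mol higher, in electronic energy in the gas phase.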